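`c1ccc([N+:9](=[CH2:6])[O-:1])cc1.O=C[CH:4]=[CH2:7]>>O=C[C@@H:4]1[O:1][N:9](c2ccccc2)[CH2:6][CH2:7]1`

`c1ccc([N+:9](=[CH2:6])[O-:1])cc1.C[CH:4]=[CH2:7]>>C[C@@H:4]1[O:1][N:9](c2ccccc2)[CH2:6][CH2:7]1`

Taken from left to right as drawn, each of the two reactions is a 1,3-dipolar cycloaddition of a nitrone to an alkene.

In both the formyl member and the methyl member, the left-hand side holds the same nitrone: N9 carries a phenyl ring, is doubly bonded to the methylene carbon C6 and singly bonded to O1, with the formal positive charge on N9 and the formal negative charge on O1. Beside it stands an alkene whose double bond joins C4, a carbon with one hydrogen, to the methylene end C7. The right-hand side of each reaction is a single molecule built on a five-membered ring that runs from O1 through N9, C6, C7 and C4 back to O1. Two bonds are new there: C6-C7 forms, and O1-C4 forms. C6-N9 drops to a single bond, C7-C4 drops to a single bond, and the formal charges on N9 and O1 are gone. The one group that is changed is the substituent on C4: a formyl group in the formyl member, a methyl group in the methyl member. On the left-hand side it sits on C4, an alkene carbon whose bonds change. On the right-hand side it sits on that same atom, now a ring carbon bonded to O1 and C7, outside the ring.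

Reactants and products keep the structures optimised at B3LYP-D3(BJ)/def2-SVP, at whichever level their energy is computed; only the level changes; the reaction energies stay electronic and in the gas phase; a reaction energy is, for both members, the difference between the separate, relaxed molecules of the two sides, left-hand side subtracted from right-hand side; two reaction energies within 1.0 kcal/mol of each other are too close to call; otherwise the more negative one is named as the lower.

Taken at B3LYP-D3(BJ)/def2-SVP, the reaction energy is -34.4 kcal/mol in the formyl member's case and -38.3 kcal/mol in the methyl member's: a difference of 3.9 kcal/mol, and the methyl member lies lower.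

For the reaction energy at ωB97M-V/def2-TZVP the calculation returns -37.3 kcal/mol for the formyl member and -40.5 kcal/mol for the methyl member; the methyl member's reaction energy is the lower of the two, by 3.2 kcal/mol.

The difference, the methyl member's reaction energy less the formyl member's, is what a formal exchange would cost or give: the methyl member's reaction forwards together with the formyl member's backwards.

Putting ωB97M-V/def2-TZVP in place of B3LYP-D3(BJ)/def2-SVP shifts the formyl member's reaction energy by -2.9 kcal/mol and the methyl member's by -2.2 kcal/mol: the difference goes from -3.9 kcal/mol to -3.2 kcal/mol, a change of 0.7 kcal/mol.

From 643 reactions of this class 534 pairs were formed and counted: one reaction energy shifts by 3.7 kcal/mol and a pair's difference by 0.8 kcal/mol (median sizes); in eight pairs out of ten the difference changes by 1.6 kcal/mol at most; for the 385 pairs that can be ranked at B3LYP-D3(BJ)/def2-SVP, the ranking at ωB97M-V/def2-TZVP is the same in 341, reversed in 1 and too close to call in 43; this pair is one of the pairs counted for the class.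

Looking ahead to the next pair of this class, the difference at B3LYP-D3(BJ)/def2-SVP is kept as the estimate at ωB97M-V/def2-TZVP, with 1.6 kcal/mol either way covering eight cases out of ten; in 341 of the 385 ranked pairs the lower member stays the same; for a single reaction energy the median shift is 3.7 kcal/mol: at least twice a difference's 0.8 kcal/mol; the counts compare one setting with the other and give no verdict on either level.

In this pair the difference changes by 0.7 kcal/mol, within the rule's 1.6 kcal/mol; the ranking is the same both times: the methyl member lies lower at B3LYP-D3(BJ)/def2-SVP and at ωB97M-V/def2-TZVP.

How often such an estimate holds was counted on some computed cases of the class; for further cases it may hold less often.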